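On the left of `C[CH:6](OC(O)[C:7](O)=[O:4])[OH:3]>>C[C:6](OC(O)[CH:7](O)[OH:4])=[O:3]`, C6 carries a methyl group, the hydrogen H6, the hydroxyl group O3-H3 and an ether oxygen; that oxygen leads to a carbon with a hydroxyl group of its own, and this carbon bears C7, the carboxylic acid carbon, with its hydroxyl group and the double-bonded O4.

A class here gathers steps in which the same bonds change; in this step a carbon-hydrogen bond forms, a hydrogen-oxygen bond forms, a carbon-hydrogen bond breaks, a hydrogen-oxygen bond breaks, a carbon-oxygen single bond becomes a double bond and a carbon-oxygen double bond becomes a single bond; its fellow members are steps that start from one molecule, from two public data sets, recomputed here. The class takes in which changing bonds share an atom and leaves out all else in a structure; in size the members go up to 10 non-hydrogen atoms.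

The reactant `C[CH:6]([OH:3])OC(O)[C:7](=[O:4])O` is one molecule with a hemiacetal carbon, C6, at one end and a carboxylic acid at the other. Both hydrogens that travel start at the C6 end. C6-H6 breaks and C7-H6 forms, handing H6 from carbon to carbon. O3-H3 breaks and O4-H3 forms, handing H3 from oxygen to oxygen. C6-O3 rises to a double bond, and C7-O4 drops to a single bond. At the saddle point the reacting atoms form a ring of six atoms: C6, O3, H3, O4, C7 and H6. New in the product `C[C:6](=[O:3])OC(O)[CH:7](O)[OH:4]` are an ester carbonyl group at C6, with O3 as its double-bonded oxygen, and a geminal diol carbon at C7, which now bears the former H6 and two hydroxyl groups.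

The geometries come from B3LYP-D3(BJ)/def2-SVP; the barriers, electronic energies in the gas phase, count from the minimum at the reactant end of the path. At B3LYP/def2-SVP this step's barrier is 43.7 kcal/mol, at B3LYP-D3(BJ)/def2-SVP 43.4 kcal/mol: a move by -0.3 kcal/mol. That move has a median of -0.5 kcal/mol in its class (80 steps computed alike) and runs from -1.2 kcal/mol to +0.1 kcal/mol in eight of ten: this step lies inside that span. The class's median move is small, -0.5 kcal/mol, so it is the allowance that counts; the barrier at B3LYP-D3(BJ)/def2-SVP of a next step computed alike is estimated by its barrier at B3LYP/def2-SVP with the class's median added, give or take 0.7 kcal/mol: it held in eight of ten or more of these steps. With nothing added this step's barriers at B3LYP/def2-SVP and at B3LYP-D3(BJ)/def2-SVP lie 0.3 kcal/mol apart; adding the median gives 43.2 kcal/mol and leaves 0.2 kcal/mol: within the allowance. This step is itself among the 80 steps counted.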